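How far does the barrier of a step like this one shift between two kinds of calculation, and what do I allow for on the next step of its kind?

Let us start with the groups on the reacting atoms, as drawn: `[NH:3]=[CH2:1].CN(N)[C:2](O)([OH:8])[CH2:7]C>>CN(N)[C:2](O)=[O:8].C[CH2:7][CH2:1][NH2:3]`. By its class are meant the steps of two public data sets, computed anew, that share its pattern of bonds formed, broken and changed in order between the same elements.

One partner, `[CH2:1]=[NH:3]`, is methanimine. C1 carries two hydrogens and a double bond to N3, and N3 carries one hydrogen; these two atoms bear no other group. The other partner, `C[CH2:7][C:2](O)([OH:8])N(C)N`, is built around C2, a carbon with four single bonds. C2 bears two hydroxyl groups, and the one made of O8 and H8 is the one that reacts. The third group on C2 is a nitrogen that carries a methyl group and an amino group. The fourth is an ethyl group, attached through its methylene carbon C7, which bears two hydrogens and the terminal methyl group.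

Now read across the arrow. Two bonds break and two bonds form. C7-C2 breaks and C1-C7 forms, which hands the ethyl group from C2 to C1. H8-O8 breaks and N3-H8 forms, which passes H8 from O8 to N3. C2-O8 rises to a double bond, and C1-N3 drops to a single bond. All of this belongs to the same step, and at the saddle point the reacting atoms C1, C7, C2, O8, H8 and N3 form a ring of six atoms.

What is new in the products is this: in the carbamic acid `CN(N)[C:2](=[O:8])O`, C2 now bears a carbonyl oxygen beside its remaining hydroxyl group and its nitrogen, and in propylamine, `C[CH2:7][CH2:1][NH2:3]`, a three-carbon chain ends at N3, which now bears two hydrogens.

Geometries from B3LYP-D3(BJ)/def2-SVP; on them electronic energies in the gas phase, barriers from the separated molecules. At M06-2X/def2-TZVP this step's barrier is 57.8 kcal/mol, at ωB97M-V/def2-TZVP 58.1 kcal/mol: a move by +0.3 kcal/mol. Of its class 130 steps are computed alike: for them that move has a median of +0.6 kcal/mol, and eight of ten lie between -0.6 kcal/mol and +1.4 kcal/mol: this step lies inside that span. Add the class's median to a barrier at M06-2X/def2-TZVP: in eight of ten or more of these steps the sum lay within 1.2 kcal/mol of the barrier at ωB97M-V/def2-TZVP; on a next step of the class allow for as much. This step's own sum, 58.4 kcal/mol, misses its barrier at ωB97M-V/def2-TZVP by 0.3 kcal/mol: within the allowance; taken as it is, the barrier at M06-2X/def2-TZVP misses that at ωB97M-V/def2-TZVP by 0.3 kcal/mol; this step is itself among the 130 steps counted.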